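`CN1[CH2:6][CH:4]=[C:8](C(F)F)[CH2:7]1>>Cn1[cH:6][cH:4][c:8](C(F)F)[cH:7]1.[H][H]`

`CN1[CH2:6][CH:4]=[CH:8][CH2:7]1>>Cn1[cH:6][cH:4][cH:8][cH:7]1.[H][H]`

As drawn, from left to right, either reaction is a loss of dihydrogen from a five-membered ring (a 1,4-elimination across the ring).

Both reactions start from the same kind of ring: five members, made up of a nitrogen that carries a methyl group and four carbons, which run C6, C4, C8, C7 from the nitrogen round to the nitrogen, with a double bond between C4 and C8. In the difluoromethyl member and the hydrogen member alike, H6-C6 breaks, C7-H7 breaks and H6-H7 forms. C6-C4 rises to a double bond, C8-C7 rises to a double bond and C4-C8 drops to a single bond. The one change is the group on C8: a difluoromethyl group in the difluoromethyl member, a hydrogen atom in the hydrogen member. C8 is bonded to C7, which gives up H7, and is separated from C6 by C4. The products are dihydrogen and a pyrrole that keeps the methyl group on its nitrogen and the group on C8.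

A barrier means, for both members, the height above the reactant at its lowest located minimum; which barrier is the lower is said only for gaps over 1.0 kcal/mol; both levels use one set of geometries, optimised at B3LYP-D3(BJ)/def2-SVP; the barriers are given in electronic energy, in the gas phase. At M06-2X/def2-TZVP one finds a barrier of 49.2 kcal/mol for the difluoromethyl member and of 48.1 kcal/mol for the hydrogen member, a gap of 1.1 kcal/mol with the hydrogen member as the lower. For the difluoromethyl member the barrier at ωB97M-V/def2-TZVP is 48.3 kcal/mol, for the hydrogen member it is 47.4 kcal/mol; with 0.9 kcal/mol between the two, the barriers are too close to call. The change from M06-2X/def2-TZVP to ωB97M-V/def2-TZVP moves the difluoromethyl member's barrier by -0.9 kcal/mol and the hydrogen member's by -0.7 kcal/mol; the hydrogen member's barrier less the difluoromethyl member's makes a gap of -1.1 kcal/mol before the change and of -0.9 kcal/mol after, a move of 0.2 kcal/mol. Over 213 counted pairs, made of 178 reactions of this class, the median size of a barrier's move is 1.1 kcal/mol, that of a gap's move 0.1 kcal/mol; 0.2 kcal/mol or less is the move of eight gaps in ten; of the 75 pairs whose gap is called at M06-2X/def2-TZVP, the order at ωB97M-V/def2-TZVP is the same in 65, the reverse in none and too close to call in 10; the count takes in this pair too. If a further pair of this class is in question, the estimate of the gap at ωB97M-V/def2-TZVP is the gap at M06-2X/def2-TZVP, to within 0.2 kcal/mol in eight cases of ten; the barriers themselves move at least twice as far: 1.1 kcal/mol in the median against 0.1 kcal/mol; the 0.2 kcal/mol comes from the spread of the gaps' moves and says nothing of the error of either level. The gap of this pair moves by 0.2 kcal/mol, which lies within the 0.2 kcal/mol that covers eight cases of ten; the pair's order, called at M06-2X/def2-TZVP, comes too close to call at ωB97M-V/def2-TZVP.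

How often such an estimate holds was counted on some computed cases of the class; for further cases it may hold less often.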